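What sits on the reacting atoms in `C/[CH:9]=[CH:8]/[CH2:3][B-:5](F)(F)[N+:1](C1CC1)=[CH2:4]>>C[C@H:9]([CH2:4][N:1](C1CC1)[B:5](F)F)[CH:8]=[CH2:3]`? You can read it off the drawing. B5 bears two fluorines, a formal negative charge and C3, the methylene end of a butenyl chain. Its neighbour N1 bears a formal positive charge and a cyclopropyl group, and it is double-bonded to C4, a methylene end. Along the chain, C3 is joined to C8, C8 is double-bonded to C9, and C9 bears a methyl group.

As drawn, from left to right, this step is a transfer of the allyl group from boron to the imine carbon within the adduct of an allylborane with an imine, over a ring of six, giving an aminoborane.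

Which bonds change, then? C9-C4 forms and C3-B5 breaks. C8-C3 rises to a double bond, C9-C8 drops to a single bond, and N1-C4 drops to a single bond. At the saddle point the reacting atoms form a ring of six, in a boat shape. And what do you find new in `[CH2:3]=[CH:8][C@H:9](C)[CH2:4][N:1]([B:5](F)F)C1CC1`? C9 now bears the methyl group, a hydrogen, C4 and C8, with C8 and C3 as a terminal vinyl group. C4 is a methylene between C9 and N1. B5 is three-coordinate, bearing two fluorines and N1, and neither boron nor nitrogen carries a formal charge.

Both barriers are electronic energies in the gas phase, counted from the reactant at its lowest located minimum, on geometries from B3LYP-D3(BJ)/def2-SVP. This step's barrier is 14.2 kcal/mol at M06-2X/def2-TZVP and 15.4 kcal/mol at ωB97M-V/def2-TZVP: it moves by +1.2 kcal/mol. Among the 192 steps of its class computed alike the median move is +0.9 kcal/mol; between +0.5 kcal/mol and +1.2 kcal/mol lie eight of ten: this step lies at the upper edge of that span. Take the barrier at M06-2X/def2-TZVP of a next step computed alike and add the median of its class; the barrier at ωB97M-V/def2-TZVP should lie within 0.4 kcal/mol of that: of the steps counted, eight of ten or more bear that out. Before anything is added, this step's two barriers stand 1.2 kcal/mol apart; the sum with the median is 15.1 kcal/mol, 0.3 kcal/mol the distance left: within the allowance. The 192 steps counted include this step.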